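Bonds to make and break, by atom label, for this step: `[N-:1]=[N+:4]=[O:3].C[C:9](C1OCCO1)=[CH2:5]>>C[C@@:9]1(C2OCCO2)[O:3][N:4]=[N:1][CH2:5]1`. As drawn, from left to right, this step is a 1,3-dipolar cycloaddition of nitrous oxide to an alkene.

Two bonds form: O3-C9 and N1-C5, both new on the product side. O3 is the terminal oxygen of nitrous oxide and N1 its terminal nitrogen, with N4 in the centre of the chain. As drawn, N1 carries the negative formal charge and N4 the positive one. The other partner is an alkene with two unlike ends. C5 is a plain methylene end. C9 carries a methyl group and a saturated five-membered ring with two oxygens in it, attached through the ring carbon that stands between those oxygens. C9-C5 drops to a single bond, and O3-N4 drops to a single bond. Note for later: no bond is gone outright, and no atom leaves its partner. The product is one molecule, built on a new five-membered ring running C9, O3, N4, N1, C5 and back to C9. That ring holds a nitrogen-nitrogen double bond, and the drawing has no formal charges left. C9 now bears O3, the methyl group and the oxygen-containing ring, and it is drawn with a defined configuration.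

Reaction energies are differences between the separate, relaxed molecules of the two sides; the energies are electronic, in the gas phase; the two levels differ in how the energy is computed, not in the structures: the geometries are those of B3LYP-D3(BJ)/def2-SVP. For this step the calculation gives a reaction energy of -11.7 kcal/mol at B3LYP-D3(BJ)/def2-SVP and of -15.7 kcal/mol at ωB97M-V/def2-TZVP: the reaction energy shifts by -4.0 kcal/mol. In this class, with 284 steps counted, the shift has a median of -4.8 kcal/mol, eight of ten from -6.0 kcal/mol to -3.9 kcal/mol; this step, one of those counted, lies inside that span. Given a further step of the class, take 4.8 kcal/mol off its reaction energy at B3LYP-D3(BJ)/def2-SVP to estimate the one at ωB97M-V/def2-TZVP, with a margin of 1.2 kcal/mol, that span's farthest reach from its median; such a margin covers the move from one level to the other and says nothing of the error left at the second. This step by the rule: -11.7 kcal/mol less 4.8 kcal/mol comes to -16.5 kcal/mol; at ωB97M-V/def2-TZVP the calculation gives -15.7 kcal/mol; the difference, 0.8 kcal/mol, is inside the margin; if the 4.8 kcal/mol is left out, the gap comes to 4.0 kcal/mol.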